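`CC[N:2]=[N+:6]=[N-:3].N#C[C:8](C#N)=[CH2:7]>>CC[N:2]1[N:6]=[N:3][CH2:7][C:8]1(C#N)C#N`

`Clc1ccc([N:2]=[N+:6]=[N-:3])cc1.N#C[C:8](C#N)=[CH2:7]>>N#C[C:8]1(C#N)[N:2](c2ccc(Cl)cc2)[N:6]=[N:3][CH2:7]1`

Each of the two reactions drawn here, read from left to right, is a 1,3-dipolar cycloaddition of an azide to an alkene.

The ethyl member and the 4-chlorophenyl member share their alkene and the three-nitrogen chain of their azide. In the alkene, C7 is a methylene end carrying two hydrogens, and C8 carries two cyano groups. The azide chain runs N2, N6, N3, with a formal positive charge on the central N6 and a formal negative charge on the terminal N3; double bonds join N2 to N6 and N6 to N3. Two bonds form in each reaction: N2-C8 and N3-C7. The substituted end of the azide thereby attaches to the carbon with the two cyano groups, and its terminal nitrogen attaches to the methylene end. C8-C7 drops to a single bond, and N2-N6 drops to a single bond. No pair of atoms comes apart entirely, and N6 and N3 are drawn doubly bonded on both sides. The one group that is changed sits on N2, an atom of the new bond N2-C8: an ethyl group in the ethyl member, attached through its methylene carbon, and a 4-chlorophenyl group in the 4-chlorophenyl member, attached through a ring carbon, with the chlorine on the opposite ring position. Each product is a neutral five-membered ring of N2, N6, N3, C7 and C8, with both cyano groups on C8 and the varied group on N2.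

The geometries come from B3LYP-D3(BJ)/def2-SVP for both levels; the kind of energy and the medium stay the same throughout: electronic energy, in the gas phase; a barrier means, for both members, the height above the separated molecules; at 1.0 kcal/mol or less a gap counts as too close to call.

The ethyl member's barrier stands at 17.5 kcal/mol and the 4-chlorophenyl member's at 19.9 kcal/mol at M06-2X/def2-TZVP: the two lie 2.4 kcal/mol apart, and the ethyl member has the lower barrier.

The ethyl member comes to a barrier of 15.9 kcal/mol at ωB97M-V/def2-TZVP, the 4-chlorophenyl member to one of 17.9 kcal/mol: the two lie 2.0 kcal/mol apart, and the ethyl member has the lower barrier.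

The ethyl member's barrier moves by -1.6 kcal/mol from M06-2X/def2-TZVP to ωB97M-V/def2-TZVP, the 4-chlorophenyl member's by -2.0 kcal/mol; taken as the 4-chlorophenyl member's barrier less the ethyl member's, the gap is +2.4 kcal/mol at M06-2X/def2-TZVP and +2.0 kcal/mol at ωB97M-V/def2-TZVP, a move of 0.4 kcal/mol.

Taking the counted pairs of the class together, 648 pairs of 640 reactions, by size, the median move is 2.3 kcal/mol for a barrier and 0.2 kcal/mol for a gap, and eight gaps of ten move by 0.4 kcal/mol or less; the order that is called at M06-2X/def2-TZVP, in 374 pairs, stands at ωB97M-V/def2-TZVP in 353, is turned round in none and is too close to call in 21; this pair is one of those counted.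

With a further pair of the class in view, the gap at M06-2X/def2-TZVP carries over to ωB97M-V/def2-TZVP as it is, within 0.4 kcal/mol in eight cases of ten; against a gap's 0.2 kcal/mol, a barrier's own median move is 2.3 kcal/mol: twice as much or more; the 0.4 kcal/mol comes from the spread of the gaps' moves and says nothing of the error of either level.

This pair's gap moves by 0.4 kcal/mol, within the allowance of 0.4 kcal/mol; the order of the two holds, with the ethyl member the lower at M06-2X/def2-TZVP as at ωB97M-V/def2-TZVP.

How often such an estimate holds was counted on some computed cases of the class; for further cases it may hold less often.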